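`C[C-:4]1N[N@H+:2]1[CH2:7]C`

Notes to self on the ethyl shift in the three-membered ring. Two bonds matter: C4-C7 forms and C7-N2 breaks. Nothing else on the list of changing bonds.

Reactant is `C[C-:4]1N[N@H+:2]1[CH2:7]C`, product is `C[C:4]1([CH2:7]C)N[NH:2]1`. Reading the drawing: a ring of three atoms, one carbon and two nitrogens. C4 is the ring carbon, it carries a methyl group and a formal negative charge. N2 is the ring nitrogen next to it, it carries a hydrogen, the ethyl group through its methylene carbon C7, and a formal positive charge. The other ring nitrogen has one hydrogen and is neutral. In the product the ring is still there with the same three atoms, both formal charges are gone, and C7 is attached to C4. So the ethyl group moves from one ring atom to the neighbouring ring atom, and C4 ends up with four substituents: methyl, ethyl and the two nitrogens.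

Questions to carry along the path. How high is the barrier? Where in the bond-changing stretch does the transition state lie? Where does each of the two bonds reach the midpoint of its change? Does the path have an intermediate stop or just one hump?

Conventions, so I can read this later: barriers are counted from the minimum at the reactant end of the path; unless something else is named they are given in electronic energy, in the gas phase, at B3LYP-D3(BJ)/def2-SVP. Also, bond orders are Wiberg bond orders in the IAO basis.

Start at the reactant end and look at C7: how long is its bond to N2, and how close is it to C4? In the calculation, 4% into the stretch of the path in which the bonds change, the electronic energy at B3LYP-D3(BJ)/def2-SVP in the gas phase stands at 33.4 kcal/mol above the minimum at the reactant end of the path; C4-C7 is 2.22 Å long (bond order 0.05), C7-N2 is 1.61 Å long (0.87).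

Next thing to look at is the top of the profile, with the same two distances and bond orders around C7. Located on the path, the transition state comes at 40% of the stretch of the path in which the bonds change. At that spot, 40% into the stretch of the path in which the bonds change, the electronic energy at B3LYP-D3(BJ)/def2-SVP in the gas phase stands at 56.6 kcal/mol above the minimum at the reactant end of the path; C4-C7 is 2.14 Å long (bond order 0.39), C7-N2 is 1.87 Å long (0.44). On the character of the saddle point, judged by how far the bond changes have come, the transition state is central.

For the height itself, the path's own level gives a barrier in electronic energy above the minimum at the reactant end of the path at B3LYP-D3(BJ)/def2-SVP in the gas phase that comes to 56.6 kcal/mol. The single-point check on the same geometries returns a barrier in electronic energy above the minimum at the reactant end of the path at ωB97M-V/def2-TZVP//B3LYP-D3(BJ)/def2-SVP in the gas phase that comes to 58.4 kcal/mol.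

Now the midpoints of the two bond changes, each taken separately. For the breaking bond, C7-N2 reaches half of its change at 37% of the stretch of the path in which the bonds change. For the forming bond, C4-C7 reaches half of its change at 47% of that stretch.

As for the overall shape, the path has a single stage.

Last stop is on the product side of the hump. Look again at C7 and ask what is left of its link to N2 and what it now has with C4. Computed there, 75% into the stretch of the path in which the bonds change, the electronic energy at B3LYP-D3(BJ)/def2-SVP in the gas phase stands at 34.5 kcal/mol above the minimum at the reactant end of the path; C4-C7 is 2.02 Å long (bond order 0.80), C7-N2 is 2.10 Å long (0.06).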